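What has to change, bond by bond, to carry the left side of `c1ccc([C@H:7]2[CH:4]=[CH:9][CH2:8][N:1]=[N:3]2)nc1>>c1ccc(/[CH:7]=[CH:4]/[CH:9]=[CH2:8])nc1.[N:3]#[N:1]` into its right side?

Two bonds have to break, C7-N3 and C8-N1, and every other change is a change of bond order between atoms already bonded. As drawn, from left to right, this step is a retro-Diels-Alder loss of dinitrogen from a 3,6-dihydropyridazine to a diene.

The one molecule on the left, `[CH:9]1=[CH:4][C@H:7](c2ccccn2)[N:3]=[N:1][CH2:8]1`, is a six-membered ring of four carbons and two adjacent nitrogens, with one double bond between two carbons and one between the nitrogens. The nitrogen pair N1 and N3 is held in that ring by C8 on one side and C7 on the other. C8 is a methylene carbon. C7 is a stereocentre as drawn; it carries one hydrogen and a pyridine ring, attached through the ring carbon next to the pyridine nitrogen. Loss of C7-N3 and C8-N1 opens the ring and releases the two nitrogens as `[N:3]#[N:1]`, in which N1-N3 rises to a triple bond. The four carbons form the open chain of the other product, `[CH2:8]=[CH:9]/[CH:4]=[CH:7]/c1ccccn1`. In that chain C4-C9, the double bond of the ring, drops to a single bond. C7-C4 rises to a double bond, drawn trans, and the stereocentre at C7 is gone. C9-C8 rises to a double bond, with C8 as the terminal methylene.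

The class is one in which one molecule becomes two; a reaction energy here is the product side's energy less the reactant side's, taken between the separate, relaxed molecules of the two sides; geometries, harmonic frequencies and energies are all computed at B3LYP-D3(BJ)/def2-SVP in the gas phase. A correction of -3.7 kcal/mol leads from this step's reaction energy of -37.5 kcal/mol in electronic energy to -41.2 kcal/mol with zero-point energy. Zero-point energy is what vibrations hold even at absolute zero; where one molecule splits, some of its vibrations turn into translation and rotation of the two parts, which takes from the product side's zero-point energy. Whatever the class, over 8,144 computed steps in which one molecule becomes two, the largest with 24 non-hydrogen atoms, the middle one of the corrections is -3.8 kcal/mol; four in five stay between -5.0 kcal/mol and -2.4 kcal/mol; for a step whose class is not counted, that gives: electronic reaction energy less 3.8 kcal/mol, margin 1.4 kcal/mol. Within the class, over 345 counted steps, the correction has its median at -4.0 kcal/mol; -4.3 kcal/mol to -3.7 kcal/mol holds four of five; this step's own correction lies at the upper end of that range. The finer rule puts the reaction energy with zero-point energy of a further step of the class at its electronic reaction energy less 4.0 kcal/mol, margin 0.3 kcal/mol (how far that range reaches from its median); it is the correction's spread that the margin measures: how accurate the reaction energy is at this level is another matter. This step by the coarser rule: -41.3 kcal/mol, against -41.2 kcal/mol from the calculation, a gap of 0.1 kcal/mol, inside that rule's margin of 1.4 kcal/mol. By the class's rule the estimate is -37.5 kcal/mol less 4.0 kcal/mol, or -41.5 kcal/mol: a gap of 0.3 kcal/mol to the computed -41.2 kcal/mol, inside that rule's margin of 0.3 kcal/mol; the nearer estimate is the coarser one.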